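`C=[CH:9][O:3][C:6](=C)[OH:8]`

Two carbons flank O3 in `C=[CH:9][O:3][C:6](=C)[OH:8]`: C9, which bears a hydrogen and a double bond to a methylene end, and C6, which bears a hydroxyl group through O8 and a double bond to a second methylene end; the reaction as drawn is `C=[CH:9][O:3][C:6](=C)[OH:8]>>C=[C:6]=[O:3].C=[CH:9][OH:8]`. In this step, as in every member of its class, a carbon-oxygen bond forms, two carbon-oxygen bonds break and a carbon-oxygen single bond becomes a double bond; the members are steps that start from one molecule, all from two public data sets and recomputed here. Of a structure only the changing bonds, and which of them have an atom in common, decide on membership; 10 non-hydrogen atoms is the largest member's size.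

The reactant is an ether of two alkene carbons with O3 as its bridge. C6 bears two oxygens, O3 and O8, and C9 bears one, O3. O8 is bonded to C6 and to its own hydrogen. One molecule goes in and two come out. C9-O8 is the new bond, and it joins the hydroxyl oxygen to the far carbon of the bridge. C9-O3 breaks, which opens the bridge, and C6-O8 breaks, which takes the hydroxyl group off C6. C6-O3 rises to a double bond. At the saddle point C9, O3, C6 and O8 form a ring of four atoms. The products are ketene, `C=[C:6]=[O:3]`, and vinyl alcohol, `C=[CH:9][OH:8]`. In ketene C6 now bears two double bonds, one to its methylene end and one to O3. In vinyl alcohol C9 now bears the hydroxyl group.

In this class one molecule passes through the saddle point; its barriers here are measured from the minimum at the reactant end of the path, at B3LYP-D3(BJ)/def2-SVP, on that level's own geometries and harmonic frequencies, the gas ideal at 1 atm, 298.15 K. A Gibbs free energy of activation adds to the electronic barrier the changes in zero-point energy, thermal enthalpy and, times minus the temperature, entropy. This step has an electronic barrier of 66.1 kcal/mol; in free energy it stands at 65.1 kcal/mol: a correction of -1.0 kcal/mol. Counted over 110 of the class's steps, the correction has a median of -2.1 kcal/mol; the middle four fifths reach from -3.4 kcal/mol to -0.9 kcal/mol; the step told here lies inside that range. To estimate a further step of this class, take 2.1 kcal/mol off its electronic barrier and expect to be within 1.3 kcal/mol, as for at least four in five counted steps. The rule's answer for this step is 64.0 kcal/mol, the calculated barrier 65.1 kcal/mol; they part by 1.1 kcal/mol: inside the margin.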